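Which bonds are made and which are lost as the open chain on the left of `C/[N:1]=[C:2](\C)[CH-:9][N+:6]#[C:5]C(F)(F)F>>C[n:1]1[c:2](C)[cH:9][n:6][c:5]1C(F)(F)F` closes to the ring on the right? As drawn, from left to right, this step is a ring closure of a C-imidoyl nitrile ylide to an imidazole. The one bond to be made is C5-N1; each pair of atoms bonded in the reactant stays bonded in the product, so the list of bonds to break is empty. On the left, C5 and N1 stand at the two ends of the open chain and share no bond, and the new bond joins these two ends. The nitrile ylide carries a formal positive charge on N6 and a formal negative charge on C9, and N6 is joined to C5 by a triple bond. In the same molecule C2-N1 is drawn as a double bond and C9-C2 as a single bond. N1 bears a methyl group, C2 a second methyl group, C5 a trifluoromethyl group and C9 one hydrogen. On the right stands an imidazole, a five-membered ring with no formal charges. Written with localised double bonds, the product shows these changes: C2-N1 drops to a single bond, C9-C2 rises to a double bond, and C5-N6 drops to a double bond. In this class one molecule becomes another; each reaction energy is the difference between the reactant and the product, each at its lowest located minimum: what the product side has, less what the reactant side has; a single level serves throughout, B3LYP-D3(BJ)/def2-SVP in the gas phase, for geometries and harmonic frequencies too. The correction of this step is +2.8 kcal/mol: its reaction energy is -64.7 kcal/mol in electronic energy and -61.9 kcal/mol with zero-point energy. Zero-point energy is what vibrations hold even at absolute zero; no molecule is gained or lost here, so the correction reflects stiffer or softer vibrations, not more or fewer of them. For the 14,077 computed steps of whatever class in which one molecule becomes another, the largest with 26 non-hydrogen atoms, the correction has a median of 0.0 kcal/mol, and four in five lie between -0.9 kcal/mol and +1.8 kcal/mol; for a step whose class is not counted, that gives: the electronic reaction energy as it stands, margin 1.8 kcal/mol. In this class by itself 43 steps are counted: a median correction of +3.0 kcal/mol, with four in five from +2.7 kcal/mol to +3.3 kcal/mol; the step told here stands inside that range. The class's rule gives a further step's reaction energy with zero-point energy as its electronic reaction energy plus 3.0 kcal/mol, give or take 0.3 kcal/mol (how far that range reaches from its median); it is the correction's spread that the margin measures: how accurate the reaction energy is at this level is another matter. Here the rule by the count of molecules leaves -64.7 kcal/mol as it stands, and the calculation gives -61.9 kcal/mol: a gap of 2.8 kcal/mol, outside that rule's margin of 1.8 kcal/mol. With the class's median instead, -64.7 kcal/mol plus 3.0 kcal/mol makes -61.7 kcal/mol, 0.2 kcal/mol away from the computed -61.9 kcal/mol, inside the class's margin of 0.3 kcal/mol; here the class's rule comes nearer.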